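What happens in the step `CNC(=O)/[CH:2]=[CH:3]/[CH2:9][CH2:7]/[CH:1]=[CH:5]/C>>CNC(=O)[C@H:2]([C@@H:5](C)[CH:1]=[CH2:7])[CH:3]=[CH2:9]`, and how high is its barrier?

Start with the bonds that have to be made and broken: C5-C2 forms and C7-C9 breaks. One bond forms, one bond breaks, and the rest of the work lies in the bonds around them.

Read the reactant from the amide end. The carbons run C2, C3, C9, C7, C1, C5, and the methylamide group stands on C2 while a methyl group stands on C5. C3-C2 and C5-C1 are drawn as double bonds, both trans. C9 and C7 are the two methylene carbons in the middle of the chain, joined by the single bond C7-C9. So the two outer alkene carbons, C2 and C5, are the atoms that meet, and the single bond in the middle is the one that goes.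

The double bonds have to move as well. On one side, C3-C2 drops to a single bond and C9-C3 rises to a double bond. On the other side, C5-C1 drops to a single bond and C1-C7 rises to a double bond.

Now read the product from these changes. C2 and C5 are neighbours. C2 holds the methylamide group and a vinyl group built from C3 and C9. C5 holds the methyl group and a vinyl group built from C1 and C7. C9 and C7 keep their two hydrogens each and become methylene ends. C2 and C5 keep one hydrogen each, and each of them now bears four different groups, so the product is drawn with two stereocentres.

The reactant is an open chain and so is the product. At the saddle point the reacting atoms form a ring of six atoms, and its shape is a chair, with the amide carbonyl group s-cis to the C3-C2 bond.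

How high is the pass through that chair?

No structure was relaxed in a solvent: each number there rests on single points at the gas-phase geometries and is set against the gas phase; energies are electronic, at B3LYP-D3(BJ)/def2-SVP, the barrier counted from the minimum at the reactant end of the path; 0.5 kcal/mol or less counts as about the same.

For this chair, the calculation gives a barrier of 32.0 kcal/mol in the gas phase.

The methylamide group stays on C2 throughout the step.

The conductor-like model raises the barrier by 0.7 kcal/mol in acetonitrile and raises it by 0.4 kcal/mol in toluene: the second counts as about the same as in the gas phase.

The methyl group stays on C5 throughout the step.

SMD raises the barrier by 1.5 kcal/mol in acetonitrile and raises it by 1.4 kcal/mol in toluene.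

Between the conductor-like model and SMD the barrier differs most for toluene: by 1.0 kcal/mol, SMD's being the higher.

Charges are IAO charges.

The labelled atoms are the chain carbons C2, C3, C9, C7, C1 and C5: C5-C2 forms, C7-C9 breaks, C1-C7 and C9-C3 rise to double bonds, and C5-C1 and C3-C2 drop to single bonds.

At the transition state the labelled atoms bear about as much charge, signs aside, as at the reactant end of the path.

Take 100 steps computed alike whose labelled atoms bear about as much charge, signs aside, at the transition state: acetonitrile in the conductor-like model lowers the barrier in 48 of them, leaves it about the same in 35 and raises it in 17; this step is among the 17 with the higher barrier; in SMD acetonitrile raises this step's barrier.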